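The question is this: for the step `C[C:4](N)(C[CH:5]=[CH2:8])[CH2:6][CH3:7]>>C[C:4]1(N)C[CH:5]1[CH3:8].[CH2:7]=[CH2:6]`, how high is the barrier, how long are the two breaking bonds at the transition state, and where on the path does that transition state stand?

A forecaster working blind would have the structures before it, along with the bonds that change, the level and the medium, and it would have no number of the calculation. The structures can be read directly. C4 carries a methyl group, an amino group, an ethyl arm made of C6 and C7, and a three-carbon arm that ends in the double bond C5-C8. Two bonds form, C8-H7 and C4-C5. Two bonds break, C7-H7 and C4-C6. C6-C7 rises to a double bond and C5-C8 drops to a single bond. C7 hands H7 to C8, and C4 exchanges C6 for C5 as a partner. The product `[CH3:8][CH:5]1C[C:4]1(C)N` has a three-membered ring holding C4 and C5, with C8 as a methyl group on C5, and C6 and C7 leave as `[CH2:7]=[CH2:6]`. The reacting atoms C4, C5, C8, H7, C7 and C6 form a ring of six atoms at the transition state.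

The forecaster reasoned that a strong carbon-carbon bond and a strong carbon-hydrogen bond would both have to stretch far before the new bonds would give anything back. It judged that closing a three-membered ring would make the step harder still. It thought that the amino group and the methyl group on C4 should help a little, and that this help should count for little against a step expected to be roughly thermoneutral to somewhat uphill. The forecaster concluded that the step would rank among the most demanding thermal reactions. The forecaster pictured both breaking bonds as clearly stretched at the transition state, with H7 somewhere between C7 and C8. The forecaster argued that bond breaking and bond forming should be comparably advanced, and that the transition state should therefore sit centrally.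

Now the calculation. The level is ωB97M-V/def2-TZVP//B3LYP-D3(BJ)/def2-SVP in the gas phase and the energies are given in electronic energy, unless something else is named; a barrier is counted from the minimum at the reactant end of the path. The overall balance comes first, with a reaction energy in electronic energy between the minima at the two ends of the path at ωB97M-V/def2-TZVP//B3LYP-D3(BJ)/def2-SVP in the gas phase that comes to 27.1 kcal/mol. At this level, the step is further uphill than the forecaster expected. For the climb to the saddle point, keeping the structures of the saddle point and of the minima on both sides as B3LYP-D3(BJ)/def2-SVP gave them, the barrier in electronic energy above the minimum at the reactant end of the path in the gas phase is 85.7 kcal/mol at B3LYP-D3(BJ)/def2-SVP, 94.2 kcal/mol at M06-2X/def2-TZVP and 96.7 kcal/mol at ωB97M-V/def2-TZVP. The blind forecast of 78.0 kcal/mol for the barrier in electronic energy above the minimum at the reactant end of the path at ωB97M-V/def2-TZVP//B3LYP-D3(BJ)/def2-SVP in the gas phase came out 18.7 kcal/mol too low.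

The stretched bonds are next. In the bond that H7 leaves, the path opens with C7-H7 measuring 1.10 Å at the reactant end of the path and the saddle point has C7-H7 measuring 1.44 Å at the transition state. The forecast of 1.40 Å for C7-H7 came out 0.04 Å too short, which counts as a hit. On the carbon side, the path starts with C4-C6 measuring 1.56 Å at the reactant end of the path and passes through C4-C6 measuring 2.44 Å at the transition state. The forecast of 2.15 Å for C4-C6 came out 0.29 Å too short. The new bond at C8 appears with C8-H7 measuring 1.35 Å and ends with C8-H7 measuring 1.10 Å at the product end of the path. The ring bond appears with C4-C5 measuring 2.20 Å at the transition state and ends with C4-C5 measuring 1.53 Å at the product end of the path.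

The look of the transition state comes last. By bond order is meant the Wiberg bond order in the IAO basis, by charge the IAO charge, at B3LYP-D3(BJ)/def2-SVP. For the two bonds that break, the bond order of C7-H7 at the transition state, 0.41, is larger than that of C4-C6, 0.35. For the two that form, the bond order of C8-H7 at the transition state, 0.50, is larger than that of C4-C5, 0.32. In the hydrogen transfer, C7-H7 stands at 57% of its change in bond order at the transition state, and C8-H7 stands at 52% of its change in bond order. At the transition state, C7-H7 and C8-H7 are about equally far along. The carbon skeleton has its own pair: C4-C6 stands at 64% of its change in bond order at the transition state, and C4-C5 stands at 35% of its change in bond order. C4-C6 is further along than C4-C5 at the transition state. Over the whole step, the four forming and breaking bonds have made 52% of their change in bond order on average at the transition state, and the calculation reports a synchronicity of 0.89 at the transition state. The path has a single stage. The blind forecast that the transition state would be central holds: the transition state is central.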